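`O=C[C:7]1=[CH:2][CH:1]=[CH:6][CH2:9][S:8](=O)(=O)[CH2:4]1`

Which bonds change in this step, and what does its barrier come to? The sulfur atom S8 carries two oxygens and stands between two methylene carbons, C9 and C4, in the reaction drawn as `O=C[C:7]1=[CH:2][CH:1]=[CH:6][CH2:9][S:8](=O)(=O)[CH2:4]1>>O=C[C:7](/[CH:2]=[CH:1]\[CH:6]=[CH2:9])=[CH2:4].O=[S:8]=O`. C4 is bonded to C7, which also bears the formyl group and is double-bonded to C2, while C9 is bonded to C6, which is double-bonded to C1. C2, C1 and C6 each bear one hydrogen, and S8, C4, C7, C2, C1, C6 and C9 make up a seven-membered ring. The step drawn here, read from left to right, is a cheletropic loss of sulfur dioxide from a 2,7-dihydrothiepine 1,1-dioxide to a hexa-1,3,5-triene whose middle double bond is cis along the chain. Two bonds break, C9-S8 and C4-S8, which opens the ring and frees S8 with its two oxygens as sulfur dioxide. C2-C7 and C6-C1 each drop to a single bond. C1-C2, C9-C6 and C7-C4 each rise to a double bond. C9 and C4 are now terminal methylene carbons, each bearing two hydrogens and a double bond. Measured from the reactant at its lowest located minimum, the two barriers share one level, B3LYP-D3(BJ)/def2-SVP in the gas phase, which also gave geometries and harmonic frequencies; in this class one molecule passes through the saddle point. Zero-point energy is what a molecule's vibrations keep at absolute zero; a barrier takes in its change from starting point to saddle point. For this step the calculation gives 21.7 kcal/mol in electronic energy and 18.7 kcal/mol with zero-point energy: its correction is -3.0 kcal/mol. Four in five of 109 counted steps of the class show a correction from -3.0 kcal/mol to -2.5 kcal/mol, median -2.7 kcal/mol; this step's correction lies at the lower end of that range. With only the electronic barrier of a further step in hand: take off 2.7 kcal/mol, keep 0.3 kcal/mol as margin; at least four of five counted steps lay inside. Here: 19.0 kcal/mol with the median correction, 18.7 kcal/mol by the calculation: 0.3 kcal/mol apart, inside the margin. This step's electronic barrier is better taken from ωB97M-V/def2-TZVP, which on the same geometries gives 38.0 kcal/mol.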